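The bonds to be made and broken in `Fc1cc(F)cc([C:6]2=[CH:4][C@@H:8]3O[C@H:5]2[CH:3]=[CH:9]3)c1>>Fc1cc(F)cc(-[c:6]2[cH:4][cH:8]o[cH:5]2)c1.[CH:9]#[CH:3]` all lie in one bicyclic skeleton: C8-C9 and C5-C3 break, the remaining changes are changes of order in bonds already present, and no atoms that stand apart in the reactant become joined. The reactant contains a six-membered carbocycle of C5, C6, C4, C8, C9 and C3, and one oxygen atom bridges C8 and C5. This bridge divides the skeleton into two five-membered rings, each holding one carbon-carbon double bond. One ring contains C5, C6, C4, C8 and the oxygen, with the double bond C4-C6, and C6 bears the aryl group with its two fluorine atoms. The other ring contains C5, C3, C9, C8 and the oxygen, with the double bond C3-C9, whose carbons bear one hydrogen each. C8 and C5 are the bridgeheads: each carries one hydrogen, the oxygen and two carbon neighbours. Three electron pairs have to shift around the carbocycle, those of C8-C9, C5-C3 and the double bond C4-C6. With C8-C9 and C5-C3 broken, C3 and C9 stay bonded only to each other and to one hydrogen apiece, and C3-C9 rises to a triple bond: this unit leaves as ethyne, `C#C`. In the ring that keeps the aryl group, C8-C4 rises to a double bond, C6-C5 rises to a double bond, and C4-C6 drops to a single bond. Both carbon-oxygen bonds stay in place, and the same five ring atoms now make up the furan `Fc1cc(F)cc(-[c:6]2[cH:4][cH:8]o[cH:5]2)c1`, with the aryl group on C6. How high is the barrier to this fragmentation?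

Energies are electronic, at B3LYP-D3(BJ)/def2-SVP; the barrier is counted from the minimum at the reactant end of the path; each number in a solvent rests on single points at the gas-phase geometries and is set against the gas phase; 0.5 kcal/mol or less counts as about the same. For this fragmentation the calculation finds a barrier of 36.8 kcal/mol in the gas phase. In the conductor-like model acetonitrile raises the barrier by 0.1 kcal/mol and toluene raises it by 0.1 kcal/mol: both count as about the same as in the gas phase. In SMD acetonitrile raises the barrier by 1.2 kcal/mol and toluene raises it by 1.6 kcal/mol. The two continuum models part most for toluene: SMD gives a barrier 1.5 kcal/mol higher than the conductor-like model. The charges are IAO charges. The labelled atoms are the six carbons C3, C4, C5, C6, C8 and C9 of the carbocycle as drawn; at them C8-C9 and C5-C3 break, C8-C4 and C6-C5 rise to double bonds, C3-C9 rises to a triple bond and C4-C6 drops to a single bond. The labelled atoms bear 0.12 e more charge, whatever its sign, at the transition state than at the reactant end of the path. In every 100 steps computed alike whose labelled atoms bear over 0.10 e more charge, signs aside, at the transition state, acetonitrile in the conductor-like model lowers the barrier in 64, raises it in 16 and leaves it about the same in 20: this step belongs to the 20 with about the same barrier; in SMD acetonitrile raises this step's barrier.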